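Two bonds are at stake in `N1(C)CCC[C@@H]([N:2](Cc2c(C#N)ccc(c2)Cl)CC(C)C)C1.[CH3:5][Cl:1]>>CC(C)C[N@+:2](Cc1cc(Cl)ccc1C#N)([C@@H]1CCCN(C)C1)[CH3:5].[Cl-:1]`: N2-C5 forms and C5-Cl1 breaks. The change drawn is a displacement of halide from an alkyl halide by a tertiary amine. In the reactant N2 carries three carbon groups; in the product it carries a fourth, the methyl carbon C5, and bears a formal positive charge, while Cl1 appears as chloride. The second nitrogen, in the six-membered ring, keeps its bonds on both sides. One saddle point lies between these two sides, and it can be quoted as several numbers. How high is the barrier in bare electronic energy? What happens to that number when another kind of energy takes its place? And from which zero is it counted when two partners meet?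

As a reference, the zero is the separated molecules, in gas-phase electronic energy, save where noted. The neural network potential OrbMol v2 provided geometries and energies. For the step as drawn, the computation yields a 32.2 kcal/mol barrier in electronic energy above the separate molecules. The path was followed from one initial conformer.

The next kind of energy on hand is free energy, with its low modes treated after Grimme. In that treatment each vibration's entropy lies between that of a harmonic oscillator and that of a free rotor, and the softer the vibration, the closer to the rotor, while zero-point energy and enthalpy stay harmonic. How far does the number move with this change of kind? Free energy (1 atm, 298 K, Grimme's treatment of low modes) in place of electronic energy raises the barrier from the separated molecules by 14.5 kcal/mol. The step then faces a 46.7 kcal/mol barrier in free energy above the separated molecules.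

The zero is the remaining question. Two partners offer two candidates: the molecules apart, and the minimum in which the two lie together as one pair. With the second candidate the step carries a 36.9 kcal/mol barrier in electronic energy above the two partners' complex. From the two partners' complex the electronic barrier is 4.7 kcal/mol higher than from the separated molecules. Beside it, the calculation places a 39.7 kcal/mol barrier in free energy above the two partners' complex. The potential mimics ωB97M-V/def2-TZVPD.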